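The reactant `[CH2:4]=[CH:3]/[CH:8]=[CH:2]\[C:1](=[O:5])C(C)C` is an open chain. At one end stands a ketone, C1 doubly bonded to O5, and C1 also bears an isopropyl group. From C1 the chain runs through C2, C8 and C3 to the terminal methylene carbon C4, with one double bond drawn between C2 and C8 and one between C3 and C4. The hydrogens aside, nothing else sits on these four carbons.

What has to change to reach `CC(C)[C:1]1=[CH:2][CH:8]=[CH:3][CH2:4][O:5]1`? The product is a six-membered ring made of O5 and the five carbons, with the isopropyl group still on C1. One new bond is needed, and C4-O5 forms. The bonds C4-C3, C8-C2 and C1-O5 each drop to a single bond. C3-C8 and C2-C1 each rise to a double bond. The whole step, with its labels, is `CC(C)[C:1](/[CH:2]=[CH:8]\[CH:3]=[CH2:4])=[O:5]>>CC(C)[C:1]1=[CH:2][CH:8]=[CH:3][CH2:4][O:5]1`.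

From where is the climb counted, and at which level were the structures found? For everything below, barriers are counted from the reactant at its lowest located minimum; unless something else is named they are given in electronic energy, in the gas phase, at B3LYP-D3(BJ)/def2-SVP.

How high is the saddle point at the level of the geometries? The ring closure has a barrier of 21.2 kcal/mol in electronic energy above the reactant at its lowest located minimum at B3LYP-D3(BJ)/def2-SVP in the gas phase. Where does the ring lie against the open chain? The same calculation yields a reaction energy in electronic energy between the separate, relaxed molecules of the two sides at B3LYP-D3(BJ)/def2-SVP in the gas phase that comes to 0.2 kcal/mol.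

The optimised structures, the saddle point's and those of the minima on both sides, are kept as they are from here on. What does the same functional and basis set give once the dispersion correction is left off? The answer is a barrier of 22.6 kcal/mol in electronic energy above the reactant at its lowest located minimum at B3LYP/def2-SVP//B3LYP-D3(BJ)/def2-SVP in the gas phase. As a shift, going from B3LYP-D3(BJ)/def2-SVP to B3LYP/def2-SVP//B3LYP-D3(BJ)/def2-SVP, in electronic energy in the gas phase, raises the barrier, counted from the reactant at its lowest located minimum, by 1.5 kcal/mol. For the two sides of the step this level has a reaction energy in electronic energy between the separate, relaxed molecules of the two sides at B3LYP/def2-SVP//B3LYP-D3(BJ)/def2-SVP in the gas phase that comes to 1.1 kcal/mol.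

What comes of keeping the corrected functional and changing the basis set? Now the closure shows a barrier of 21.4 kcal/mol in electronic energy above the reactant at its lowest located minimum at B3LYP-D3(BJ)/def2-TZVP//B3LYP-D3(BJ)/def2-SVP in the gas phase. Set against the geometry's own level, going from B3LYP-D3(BJ)/def2-SVP to B3LYP-D3(BJ)/def2-TZVP//B3LYP-D3(BJ)/def2-SVP, in electronic energy in the gas phase, moves the barrier, counted from the reactant at its lowest located minimum, by 0.3 kcal/mol, which counts as about the same. Beside it stands a reaction energy in electronic energy between the separate, relaxed molecules of the two sides at B3LYP-D3(BJ)/def2-TZVP//B3LYP-D3(BJ)/def2-SVP in the gas phase that comes to 2.4 kcal/mol.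

Which numbers come with the next functional on that basis set? Here the step has a barrier of 19.8 kcal/mol in electronic energy above the reactant at its lowest located minimum at PBE0-D3(BJ)/def2-TZVP//B3LYP-D3(BJ)/def2-SVP in the gas phase, and going from B3LYP-D3(BJ)/def2-SVP to PBE0-D3(BJ)/def2-TZVP//B3LYP-D3(BJ)/def2-SVP, in electronic energy in the gas phase, lowers the barrier, counted from the reactant at its lowest located minimum, by 1.4 kcal/mol. Ring against chain, this level returns a reaction energy in electronic energy between the separate, relaxed molecules of the two sides at PBE0-D3(BJ)/def2-TZVP//B3LYP-D3(BJ)/def2-SVP in the gas phase that comes to -3.0 kcal/mol.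

And the range-separated functional? The closure then comes with a barrier of 23.2 kcal/mol in electronic energy above the reactant at its lowest located minimum at ωB97X-D/def2-TZVP//B3LYP-D3(BJ)/def2-SVP in the gas phase, and going from B3LYP-D3(BJ)/def2-SVP to ωB97X-D/def2-TZVP//B3LYP-D3(BJ)/def2-SVP, in electronic energy in the gas phase, raises the barrier, counted from the reactant at its lowest located minimum, by 2.0 kcal/mol. With it goes a reaction energy in electronic energy between the separate, relaxed molecules of the two sides at ωB97X-D/def2-TZVP//B3LYP-D3(BJ)/def2-SVP in the gas phase that comes to -0.9 kcal/mol.

One level remains, with a functional and a basis set of its own. What does it make of the two sides? It arrives at a reaction energy in electronic energy between the separate, relaxed molecules of the two sides at M06-2X/6-31G(d)//B3LYP-D3(BJ)/def2-SVP in the gas phase that comes to -3.6 kcal/mol. For the saddle point it has a barrier of 23.1 kcal/mol in electronic energy above the reactant at its lowest located minimum at M06-2X/6-31G(d)//B3LYP-D3(BJ)/def2-SVP in the gas phase. Against the level of the geometries, going from B3LYP-D3(BJ)/def2-SVP to M06-2X/6-31G(d)//B3LYP-D3(BJ)/def2-SVP, in electronic energy in the gas phase, raises the barrier, counted from the reactant at its lowest located minimum, by 2.0 kcal/mol.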